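Five reacting atoms make up the ring at the saddle point of this step, `COc1ccc([N:9]=[N+:6]=[N-:4])cc1.C/[CH:1]=[CH:2]\[N+](=O)[O-]>>COc1ccc([N:9]2[N:6]=[N:4][C@@H:1](C)[C@H:2]2[N+](=O)[O-])cc1`: N9, N6 and N4 from the azide chain, with C1 and C2 from the alkene. The step drawn here, read from left to right, is a 1,3-dipolar cycloaddition of an azide to an alkene. N9 is the nitrogen that carries the methoxyphenyl ring. C1 carries the methyl group and C2 the nitro group. Reading the two sides of the drawing, two bonds form: N9-C2 and N4-C1. C2-C1 drops to a single bond, as does N9-N6. The drawn product is a five-membered ring with three nitrogens in a row and the two carbons side by side.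

Someone planning this reaction asks a few plain things. How high is the barrier to closing that ring? What is the reaction energy across the step? How much do those figures depend on the level behind them? The saddle point and the minima on both sides were optimised once, at B3LYP-D3(BJ)/def2-SVP, and every other level here is a single point on those structures.

Here the level is B3LYP-D3(BJ)/def2-SVP in the gas phase, energies are told in electronic energy and a barrier is measured from the separated molecules, save where something else is named. The first figure to write down is a barrier that comes to 10.8 kcal/mol above the separated molecules, in electronic energy at B3LYP-D3(BJ)/def2-SVP in the gas phase. The step as a whole comes with a -29.5 kcal/mol reaction energy between the separate, relaxed molecules of the two sides, in electronic energy at B3LYP-D3(BJ)/def2-SVP in the gas phase.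

Now leave the dispersion term out of the energy and keep the basis set. That single point gives a barrier that comes to 19.8 kcal/mol above the separated molecules, in electronic energy at B3LYP/def2-SVP//B3LYP-D3(BJ)/def2-SVP in the gas phase. The step as a whole then comes with a -21.4 kcal/mol reaction energy between the separate, relaxed molecules of the two sides, in electronic energy at B3LYP/def2-SVP//B3LYP-D3(BJ)/def2-SVP in the gas phase. At B3LYP-D3(BJ)/def2-SVP, in electronic energy, the D3(BJ) dispersion term lowers the barrier, counted from the separated molecules, by 9.0 kcal/mol.

Next comes the other basis set, with the dispersion term back in place. This single point gives a barrier that comes to 15.1 kcal/mol above the separated molecules, in electronic energy at B3LYP-D3(BJ)/def2-TZVP//B3LYP-D3(BJ)/def2-SVP in the gas phase. For the step as a whole, the calculation has a -22.8 kcal/mol reaction energy between the separate, relaxed molecules of the two sides, in electronic energy at B3LYP-D3(BJ)/def2-TZVP//B3LYP-D3(BJ)/def2-SVP in the gas phase. Set against B3LYP-D3(BJ)/def2-SVP, B3LYP-D3(BJ)/def2-TZVP//B3LYP-D3(BJ)/def2-SVP raises the barrier, counted from the separated molecules, by 4.3 kcal/mol; both barriers are in electronic energy in the gas phase. Outside that comparison, ωB97M-V/def2-TZVP, which benchmarks usually find more accurate, gives this step a barrier of 17.4 kcal/mol and a reaction energy of -33.8 kcal/mol on the same geometries.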